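What can be said from the drawings alone? The forecaster thought first of a ring of four reacting atoms, and it reasoned that such an arrangement would be a costly one for a thermal step. The forecaster therefore expected the barrier to stand above what a six-centre process would demand. The forecaster reasoned that the product should lie below the reactants, since a carbon-carbon pi bond would be traded for a sigma bond while one carbon-nitrogen bond would be exchanged for another. From that pairing of a favourable energy with an unfavourable ring, the forecaster concluded that the transition state would be central. The forming carbon-carbon contact was expected to be long, and the breaking carbon-nitrogen bond was expected to be clearly stretched.

Before any number, what do the structures themselves say? The reactants are `C[C:1](C)=[CH2:4]` and `C=[C:6](C)[NH:3]N`, and the product is the one molecule `C=[C:6](C)[CH2:4][C:1](C)(C)[NH:3]N`. C1 carries two methyl groups and is doubly bonded to the methylene carbon C4. N3 bears one hydrogen and an amino group, and in the reactant it is attached to C6, which also carries a methyl group and a methylene end. Set the reactant picture beside the product picture. C6-C4 forms. N3-C1 forms. N3-C6 breaks. C1-C4 drops to a single bond. The reacting atoms at the saddle point make a ring of four atoms: C1, C4, C6 and N3.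

What has to be known about the source of the numbers?

The RGD1 data set reports no path followed from this saddle point at a DFT level; it assigned the saddle point to this reaction with a trained classifier. The saddle point and the energies are the set's: electronic energies at B3LYP-D3/TZVP in the gas phase, each side as the set optimised it, each molecule on its own. Ours, at B3LYP-D3(BJ)/def2-SVP on the set's geometries, are the bond orders (Wiberg, IAO basis) and the IAO charges.

How wide is the gap between the two carbons that are to be joined? The optimised saddle point has a C6-C4 distance of 2.08 Å at the transition state. On that contact, the forecast of 2.15 Å for C6-C4 was 0.07 Å too long, which counts as a hit.

How stretched is the bond from nitrogen to its old carbon? In the same structure there is an N3-C6 distance of 1.53 Å. The forecast of 2.05 Å for N3-C6 was 0.52 Å too long.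

Where does the nitrogen stand with respect to its two carbons? A direct comparison helps here: N3-C6 at the transition state, 1.53 Å, is shorter than N3-C1, 1.73 Å.

Lengths are one measure; what do the bond orders say about each bond's share of its change? For the carbon-carbon bond, C6-C4 stands at 43% of its change in bond order at the transition state. For the new bond to nitrogen, N3-C1 stands at 64% of its change in bond order, and for the old one, N3-C6 stands at 24% of its change in bond order. The bond of the alkene partner is described by a bond order of 1.14 for C1-C4. Two rankings can be given from these shares: C6-C4 is further along than N3-C6 at the transition state, and at the transition state, N3-C6 is less advanced than N3-C1. How evenly are the changes spread? The analysis yields a synchronicity of 0.77 at the transition state.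

What does this amount to for the saddle point as a whole? The figure to consult is the mean: on average the three forming and breaking bonds stand at 44% of their change in bond order at the transition state. As to its position, the blind forecast that the transition state would be central holds: the transition state is central.

Only now do the energies come in. What separates the two sides? The calculation finds a -14.1 kcal/mol reaction energy. What does the way back cost? It comes out as a 73.6 kcal/mol reverse barrier above the product. And how high is the climb in the forward direction? The saddle point stands at a barrier of 59.5 kcal/mol above the separate reactants. Against this figure, the blind forecast of 43.0 kcal/mol for the barrier was 16.5 kcal/mol too low.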